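Which bonds have to be made and broken between the labelled atoms of `[N-:2]=[N+:1]=[O:6].COC(OC)[C:8](C)=[CH2:3]>>COC(OC)[C@:8]1(C)[O:6][N:1]=[N:2][CH2:3]1`? The step drawn here, read from left to right, is a 1,3-dipolar cycloaddition of nitrous oxide to an alkene. You have two bonds to make, O6-C8 and N2-C3, and what do you give up for them? C8-C3 drops to a single bond, and O6-N1 drops to a single bond too. Now, what are the two molecules? On the left you have nitrous oxide, an open chain of three atoms with O6 at one end, N2 at the other and N1 in the middle; as drawn, N1 bears the positive formal charge and N2 the negative one. Its partner is an alkene whose C3 is a methylene end. What sits on C8? A methyl group, and a carbon that bears two methoxy groups and one hydrogen. And what do you get? A neutral five-membered ring, running O6, N1, N2, C3, C8. In that ring C8 is a stereocentre, drawn in one configuration, and it holds O6, C3, the methyl group and the carbon with the two methoxy groups.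

Barriers are heights above the separated molecules; the geometries are those optimised in the gas phase, and a solvent model enters by single-point energies on them; every barrier here is an electronic energy at B3LYP-D3(BJ)/def2-SVP. In a conductor-like polarizable continuum model of acetonitrile this step's barrier is 21.8 kcal/mol; in the SMD (solvation model based on density) continuum model of acetonitrile it is 20.1 kcal/mol: a change of -1.7 kcal/mol. Taking the 284 counted steps of the class together, eight of ten shifts lie from -1.9 kcal/mol to -1.2 kcal/mol, around a median of -1.5 kcal/mol; this step belongs to those counted and lies within that span. If a further step of this class is in question, take 1.5 kcal/mol off its barrier in the conductor-like model of acetonitrile to estimate the one in the SMD model of acetonitrile, in most cases within 0.4 kcal/mol, the farthest that the span runs from its median; the margin is as wide as the shift scatters in the class and says nothing of a model's accuracy. Taking this step as the case, 21.8 kcal/mol less 1.5 kcal/mol is 20.3 kcal/mol, beside 20.1 kcal/mol computed in the SMD model of acetonitrile, so that 0.2 kcal/mol lies between the two, inside the margin; had nothing been taken off, 1.7 kcal/mol would lie between the two.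

How often such an estimate holds was counted on some computed cases of the class; for further cases it may hold less often.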